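The forecaster thought the substituents were electronically mild. I write the step down as drawn: `C[N:5]=[N+:3]=[N-:4].Clc1ccc(C[C:7]#[CH:2])cc1>>C[n:5]1[n:3][n:4][c:7](Cc2ccc(Cl)cc2)[cH:2]1`.

As drawn, from left to right, this step is a 1,3-dipolar cycloaddition of an azide to an alkyne.

Partner A is `C[N:5]=[N+:3]=[N-:4]`, which bears N3, N4 and N5, and partner B is `[CH:2]#[C:7]Cc1ccc(Cl)cc1`, which bears C2 and C7.

I read the drawing before anything else. Two bonds must form, N5-C2 and N4-C7. The methyl group sits on N5. The benzyl group with its chlorinated ring sits on C7, and C2 carries the hydrogen. Partner A is drawn with N5-N3 and N3-N4 as double bonds. Partner B is drawn with C2-C7 as a triple bond. The product holds a ring of five atoms: N5, N3, N4, C7 and C2.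

Now the forecaster's line of thought, step by step. It reasoned that the saturated spacer would keep the chlorinated ring out of conjugation with the triple bond. The forecaster concluded that neither partner would be polarized. With neither partner polarized, the frontier gap should be large and the barrier should be high. The forecaster guessed one figure for the climb from the complex of the two partners.

Then the two new bonds. The benzyl group on C7 should lengthen N4-C7 somewhat. The methyl group on N5 should push the other way. The forecaster concluded that the two distances would end up close, with N5-C2 the shorter one. It wrote down a figure for each.

Last, the look of the transition state. The forecaster expected a strongly exergonic step with a high barrier. It judged that the transition state would be central.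

That is the whole forecast. I put it down and open the calculation. Is there one saddle point to look at? The optimised structure has a single imaginary frequency of 406i cm-1. The path has a single stage.

I take the distances one at a time. The saddle point has an N5-C2 distance of 2.17 Å at the transition state. The forecast of 2.15 Å for N5-C2 proved 0.02 Å too short, which counts as a hit.

Now the other new bond. Here I read an N4-C7 distance of 2.20 Å. The forecast of 2.20 Å for N4-C7 proved exactly right, which counts as a hit.

I want the end point too, for scale. The finished ring has an N5-C2 distance of 1.36 Å at the product end of the path and an N4-C7 distance of 1.36 Å.

What does the motion across the saddle point look like? N5-C2 makes up 41% of the stretching of the two forming bonds in the imaginary mode. N4-C7 makes up 59% of the stretching of the two forming bonds in the imaginary mode.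

Next I want the bonding itself. Charges are IAO charges and bond orders are Wiberg bond orders in the IAO basis, at B3LYP-D3(BJ)/def2-SVP. The new bonds appear as N5-C2 with a bond order of 0.28 at the transition state and N4-C7 with a bond order of 0.28. The drawn multiple bonds stand at N5-N3 with a bond order of 1.47, N3-N4 with a bond order of 2.11 and C2-C7 with a bond order of 2.54.

I put those on a scale from one end of the path to the other. N5-C2 stands at 23% of its change in bond order. N4-C7 stands at 21% of its change in bond order. On average the two forming bonds stand at 22% of their change in bond order. At the transition state, N5-C2 and N4-C7 are about equally far along. The blind forecast that the transition state would be central does not hold: the transition state is early.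

One pair of atoms for the charges, N5 and its partner C2. I find N5 with a charge of -0.28 e at the reactant end of the path, then N5 with a charge of -0.19 e at the transition state. For the carbon I find C2 with a charge of -0.24 e at the reactant end of the path, then C2 with a charge of -0.21 e at the transition state.

Now the orbitals of the separate partners. Partner A brings the HOMO of partner A at -7.0 eV at B3LYP-D3(BJ)/def2-SVP and the LUMO of partner A at -0.8 eV at B3LYP-D3(BJ)/def2-SVP. Partner B brings the HOMO of partner B at -6.6 eV at B3LYP-D3(BJ)/def2-SVP and the LUMO of partner B at -0.7 eV at B3LYP-D3(BJ)/def2-SVP. The gap from the HOMO of partner A to the LUMO of partner B at B3LYP-D3(BJ)/def2-SVP, 6.3 eV, is larger than the gap from the HOMO of partner B to the LUMO of partner A at B3LYP-D3(BJ)/def2-SVP, 5.9 eV.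

Energies remain, and I need their convention. The level is ωB97M-V/def2-TZVP//B3LYP-D3(BJ)/def2-SVP in the gas phase, the energies are given in free energy (harmonic, 1 M) and a barrier is counted from the complex of the two partners, unless something else is named.

I begin with the whole step, from one minimum to the other. For that I have a -64.8 kcal/mol reaction energy at ωB97M-V/def2-TZVP//B3LYP-D3(BJ)/def2-SVP in the gas phase, in free energy (harmonic, 1 M), between the minima at the two ends of the path.

Then the bill at the saddle point, partner by partner. The electronic distortion energy of partner B at B3LYP-D3(BJ)/def2-SVP in the gas phase, 7.9 kcal/mol, is smaller than that of partner A, 18.2 kcal/mol.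

One question is left: how high is the climb from the complex? On the geometries optimised at B3LYP-D3(BJ)/def2-SVP, the saddle point's and those of the minima on both sides, the barrier in free energy (harmonic, 1 M) above the complex of the two partners in the gas phase comes to 22.2 kcal/mol at B3LYP-D3(BJ)/def2-SVP, 22.9 kcal/mol at B3LYP/6-31G(d), 21.3 kcal/mol at B3LYP-D3(BJ)/6-31G(d), 28.7 kcal/mol at M06-2X/def2-TZVP and 26.4 kcal/mol at ωB97M-V/def2-TZVP. The blind forecast of 26.0 kcal/mol for the barrier in free energy (harmonic, 1 M) above the complex of the two partners at ωB97M-V/def2-TZVP//B3LYP-D3(BJ)/def2-SVP in the gas phase proved 0.4 kcal/mol too low, which counts as a hit.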